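Let's start with what the forecaster had in front of it, and what it lacked. It saw the structures, the bonds that change, the level, the medium and the question, and it saw no number of the calculation. Here is the step it was shown: `C[CH2:3][NH:7]/[N:2]=[C:1]1/CC1=O>>[H]/[N:7]=[N+:2](\[C:1]1=C([O-])C1)[CH2:3]C`.

Read the left side with me. C3 is the methylene of an ethyl group. It sits on N7, which carries one hydrogen and is joined to N2. N2 is doubly bonded to C1, and C1 belongs to a three-membered ring that also holds a carbonyl carbon and a methylene. Now the right side. What has moved? C3 sits on N2 now, so C3-N7 breaks and C3-N2 forms. C1-N2 drops to a single bond, as does the carbon-oxygen bond, and N2-N7 rises to a double bond. N2 bears a formal positive charge, the oxygen bears a formal negative one, and the ring has a carbon-carbon double bond.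

What would somebody make of that with no computer at hand? The forecaster reasoned that C3 would have to bridge both nitrogens in passing. It argued that the migrating methylene would have only one orbital to share across two centres. It thought that nothing nearby could hold the carbon cheaply in a bridged position. It also expected acute angles at both nitrogens to add to the cost. Would the driving force help? The forecaster reasoned that separating the two charges should cost more than the ring could give back. It expected the barrier to lie above those of ordinary concerted shifts. The forecaster inferred that a product so poorly placed should make the transition state late. It expected both bonds to stay long at that point, with C3-N2 the shorter of the two.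

Now to the calculation. What follows is electronic energy at ωB97M-V/def2-TZVP on geometries from B3LYP-D3(BJ)/def2-SVP in the gas phase wherever nothing else is named, with each barrier counted from the minimum at the reactant end of the path. How high is the climb? With the saddle point and the minima on both sides kept as optimised at B3LYP-D3(BJ)/def2-SVP, the barrier in electronic energy above the minimum at the reactant end of the path in the gas phase comes to 79.6 kcal/mol at B3LYP-D3(BJ)/def2-SVP, 80.8 kcal/mol at M06-2X/def2-TZVP and 80.1 kcal/mol at ωB97M-V/def2-TZVP. The blind forecast of 58.0 kcal/mol for the barrier in electronic energy above the minimum at the reactant end of the path at ωB97M-V/def2-TZVP//B3LYP-D3(BJ)/def2-SVP in the gas phase lies 22.1 kcal/mol under the calculated value. And the far end of the path? Here the calculation has a reaction energy in electronic energy between the minima at the two ends of the path at ωB97M-V/def2-TZVP//B3LYP-D3(BJ)/def2-SVP in the gas phase that comes to 15.5 kcal/mol.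

What does the saddle point look like? The optimised structure has a single imaginary frequency of 704i cm-1, and along the path the bonds change in one stage. Take the breaking bond. You start from a C3-N7 distance of 1.45 Å at the reactant end of the path. The saddle point then has a C3-N7 distance of 2.16 Å at the transition state. The forecast of 2.05 Å for C3-N7 is 0.11 Å shorter than the calculated value and counts as a hit. What about the bond on the other side? Here the computed structure has a C3-N2 distance of 2.06 Å. The forecast of 1.92 Å for C3-N2 is 0.14 Å shorter than the calculated value and counts as a hit. The path ends with a C3-N2 distance of 1.49 Å at the product end of the path.

How far has each bond come? The charges are IAO charges and the bond orders are of Wiberg's kind, in the IAO basis, at B3LYP-D3(BJ)/def2-SVP. The saddle point carries C3-N2 with a bond order of 0.33 at the transition state and C3-N7 with a bond order of 0.34, next to C1-N2 with a bond order of 1.50. Look at the atom being left behind: N7 carries -0.17 e on N7 at the reactant end of the path, then -0.34 e on N7 at the transition state. Put those bond orders on a scale and you get this: C3-N2 has covered 35% of the way to its product bond order, and C3-N7 has covered 67% of the way to its product bond order. The two forming and breaking bonds have made 51% of their change in bond order on average.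

So where on the path does the saddle point sit? The blind forecast that the transition state would be late does not hold: the transition state is central.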